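The diene `c1csc(/[CH:7]=[CH:2]/[CH:5]=[CH2:9])c1` carries a thiophene ring on C7, one of its two ends, while the other end, C9, is a bare methylene. The aldehyde `CC(=O)OC[CH:1]=[O:6]` has an acetoxymethyl group on C1, and O6 is the carbonyl oxygen on that same carbon. Here are the two partners in the reaction as drawn: `c1csc(/[CH:7]=[CH:2]/[CH:5]=[CH2:9])c1.CC(=O)OC[CH:1]=[O:6]>>CC(=O)OC[C@H:1]1[C@H:7](c2cccs2)[CH:2]=[CH:5][CH2:9][O:6]1`.

As drawn, from left to right, this step is a hetero-Diels-Alder reaction of a diene with a heterodienophile.

Reading the drawing, two bonds form. The new bond C7-C1 forms between the carbon bearing the thiophene ring and the aldehyde carbon, and C9-O6 closes the ring at the methylene end. C7-C2, C5-C9 and C1-O6 each drop to a single bond, and C2-C5 rises to a double bond. The product `CC(=O)OC[C@@H:1]1[O:6][CH2:9][CH:5]=[CH:2][C@H:7]1c1cccs1` is a six-membered ring with one oxygen in it. The acetoxymethyl group stands on C1 and the thiophene ring on C7, two neighbouring ring carbons, and both are stereocentres as drawn. The ester group and the thiophene ring stay unchanged in the drawing.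

The saddle point between the two sides was optimised, along with the minima on both sides, at B3LYP-D3(BJ)/def2-SVP; every other level is a single point on those geometries. At this saddle point the reacting atoms form a ring of six, and the arrangement is exo. How high does it stand above the two separate molecules? How much does that number differ from one level to another? And what energy lies between the two sides of the reaction?

The setting, unless another is named: electronic energy, B3LYP-D3(BJ)/def2-SVP, the gas phase, with a barrier measured from the separated molecules.

The optimisation level itself gives a barrier that comes to 20.1 kcal/mol in electronic energy above the separated molecules at B3LYP-D3(BJ)/def2-SVP in the gas phase. Next comes a barrier that comes to 32.8 kcal/mol in electronic energy above the separated molecules at B3LYP/def2-SVP//B3LYP-D3(BJ)/def2-SVP in the gas phase. A further single point yields a barrier that comes to 23.5 kcal/mol in electronic energy above the separated molecules at ωB97X-D/def2-SVP//B3LYP-D3(BJ)/def2-SVP in the gas phase. The last one brings a barrier that comes to 25.8 kcal/mol in electronic energy above the separated molecules at ωB97M-V/def2-TZVP//B3LYP-D3(BJ)/def2-SVP in the gas phase.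

Now the two ends of the path. The optimisation level gives a reaction energy that comes to -23.9 kcal/mol in electronic energy between the separate, relaxed molecules of the two sides at B3LYP-D3(BJ)/def2-SVP in the gas phase. Next comes a reaction energy that comes to -12.0 kcal/mol in electronic energy between the separate, relaxed molecules of the two sides at B3LYP/def2-SVP//B3LYP-D3(BJ)/def2-SVP in the gas phase. A further single point yields a reaction energy that comes to -30.9 kcal/mol in electronic energy between the separate, relaxed molecules of the two sides at ωB97X-D/def2-SVP//B3LYP-D3(BJ)/def2-SVP in the gas phase. The last one brings a reaction energy that comes to -26.0 kcal/mol in electronic energy between the separate, relaxed molecules of the two sides at ωB97M-V/def2-TZVP//B3LYP-D3(BJ)/def2-SVP in the gas phase.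

How wide is the gap between each single-point barrier and the barrier of the optimisation level? Taking the levels in the same order, from B3LYP-D3(BJ)/def2-SVP to B3LYP/def2-SVP//B3LYP-D3(BJ)/def2-SVP the barrier, counted from the separated molecules, rises by 12.7 kcal/mol; both barriers are in electronic energy in the gas phase. Next, from B3LYP-D3(BJ)/def2-SVP to ωB97X-D/def2-SVP//B3LYP-D3(BJ)/def2-SVP the barrier, counted from the separated molecules, rises by 3.4 kcal/mol; both barriers are in electronic energy in the gas phase. Finally, from B3LYP-D3(BJ)/def2-SVP to ωB97M-V/def2-TZVP//B3LYP-D3(BJ)/def2-SVP the barrier, counted from the separated molecules, rises by 5.7 kcal/mol; both barriers are in electronic energy in the gas phase.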